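Student: In `CC[N+:4](=[CH2:3])[C-:7](C#N)[C:2](C1CC1)=[O:5]>>CC[N:4]1[CH2:3][O:5][C:2](C2CC2)=[C:7]1C#N`, what happens to the atoms on the way from the left side to the right side, and what does the step cost?

Tutor: Let us start with the bonds. One bond has to be made, C3-O5, and the drawing shows none that is broken outright. Other bonds change their drawn order as well. N4-C3 drops to a single bond. C2-O5 drops to a single bond. C7-C2 rises to a double bond.

Now read the left side atom by atom: `CC[N+:4](=[CH2:3])[C-:7](C#N)[C:2](C1CC1)=[O:5]`. C3 is a methylene end, double bonded to N4, and N4 carries the ethyl group and a formal positive charge. C7 is bonded to N4, bears the cyano group and carries a formal negative charge. C7 is also joined to C2, the carbon of the carbonyl group, and C2 holds the cyclopropyl group and the double bond to O5. The chain of atoms that matters here runs C3, N4, C7, C2, O5, so C3 and O5 are its two ends. The right side, `CC[N:4]1[CH2:3][O:5][C:2](C2CC2)=[C:7]1C#N`, has a five-membered ring and formal charges on no atom. The cyano group stays on C7 on both sides, the cyclopropyl group stays on C2, and the ethyl group stays on N4.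

The step drawn here, read from left to right, is a ring closure of an acyl azomethine ylide to a 4-oxazoline.

Two conventions hold for what comes. Energies are given in electronic energy at B3LYP-D3(BJ)/def2-SVP in the gas phase and a barrier is counted from the minimum at the reactant end of the path, unless something else is named. By bond order is meant the Wiberg bond order in the IAO basis, by charge the IAO charge.

The atoms to watch along the path are C3 and O5, the two ends of the new bond. In the calculation, the point at 2% of the stretch of the path in which the bonds change has an electronic energy at B3LYP-D3(BJ)/def2-SVP in the gas phase of 6.8 kcal/mol above the minimum at the reactant end of the path, with 2.42 Å for C3-O5 (bond order 0.14).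

Stay with the same bond, C3-O5, as the path goes on. Next, the point at 51% of that stretch has an energy of 9.5 kcal/mol, with 1.99 Å for C3-O5 (bond order 0.39).

The point at 51% of that stretch is not the path's end: its energy stands 10.9 kcal/mol above the minimum at the product end of the path. The whole step comes with a -1.4 kcal/mol reaction energy at B3LYP-D3(BJ)/def2-SVP in the gas phase, in electronic energy, between the minima at the two ends of the path.

How high is the barrier? The calculation gives a barrier of 9.5 kcal/mol at B3LYP-D3(BJ)/def2-SVP in the gas phase, in electronic energy, above the minimum at the reactant end of the path, with a barrier of 7.5 kcal/mol at ωB97M-V/def2-TZVP//B3LYP-D3(BJ)/def2-SVP in the gas phase, in electronic energy, above the minimum at the reactant end of the path beside it.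

Where does the transition state lie? At the transition state the forming bond stands at 37% of its change in bond order; under 40% counts as early and over 60% as late, so it is early; the per cent of the stretch measures something else, the place on the way.

On the shape of the profile, the path runs in one stage.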